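The forecaster could see the drawn structures, the list of bonds that change, and the method that would be used. It could see no energy, no length and no bond order from the calculation.

What do the structures show? The reactant `C[CH:5]([CH3:9])[N:6]1C[CH2:3]1` is a three-membered ring of one nitrogen and two carbons, with an isopropyl group on N6. With labels the step is `C[CH:5]([N:6]1C[CH2:3]1)[CH3:9]>>C[CH:5]=[CH2:9].[H][H].C1[N:6]=[CH:3]1`. C3 is a ring carbon and carries H3. C5 is the isopropyl carbon bonded to N6, and C9 is a methyl carbon on C5 that carries H9. C9-H9 breaks, C3-H3 breaks and C5-N6 breaks, while H9-H3 forms. C9-C5 rises to a double bond in `[CH2:9]=[CH:5]C`, and N6-C3 rises to a double bond in `[CH:3]1=[N:6]C1`. The third product is `[H][H]`. The reacting atoms H3, C3, N6, C5, C9 and H9 form a ring of six atoms at the transition state.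

How high should the barrier be? The forecaster reasoned that three strong single bonds are given up while only one single bond and two double-bond components come back. It thought that a double bond inside a three-membered ring would be costly, and that propene and dihydrogen could not compensate for it. A very high barrier was therefore expected.

Where on the path should the transition state lie? The forecaster expected it to be displaced toward the products, with the dihydrogen bond already short and the bond from nitrogen to the isopropyl carbon largely given up.

How long should the two breaking bonds to hydrogen be? The forecaster pictured H3 as somewhat hydridic because of the lone pair on the neighbouring nitrogen. It pictured H9 as an ordinary methyl hydrogen that would be handed over as a proton. C9-H9 was expected to be stretched slightly more than C3-H3, since its hydrogen would have to travel further and would leave the less acidic carbon.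

Now the geometry. At the start the calculation gives C9-H9 at 1.10 Å at the reactant end of the path and C3-H3 at 1.10 Å. At the saddle point it finds 0.90 Å for H9-H3 and 1.60 Å for C9-H9 and 2.27 Å for C5-N6 and 1.59 Å for C3-H3 at the transition state. As for the course of the reaction, the path runs in one stage, and along the path C9-H9 and C3-H3 change together.

How far have the bonds changed? In what comes next, by bond order is meant the Wiberg bond order in the IAO basis, by charge the IAO charge. The calculation gives a bond order of 0.60 for H9-H3 at the transition state, and the four forming and breaking bonds have made 69% of their change in bond order on average. Among the breaking bonds, at the transition state, C9-H9, C5-N6 and C3-H3 are about equally far along.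

What does the climb cost? For this question, energies are given in electronic energy at B3LYP-D3(BJ)/def2-SVP in the gas phase, unless something else is named, and a barrier is counted from the minimum at the reactant end of the path. The calculation gives a barrier of 86.3 kcal/mol in electronic energy above the minimum at the reactant end of the path at B3LYP-D3(BJ)/def2-SVP in the gas phase. The other end of the path lies at a reaction energy of 62.9 kcal/mol in electronic energy between the minima at the two ends of the path at B3LYP-D3(BJ)/def2-SVP in the gas phase.

The guesses can now be taken one by one. On the height of the climb, the blind forecast of 78.0 kcal/mol for the barrier in electronic energy above the minimum at the reactant end of the path at B3LYP-D3(BJ)/def2-SVP in the gas phase came out 8.3 kcal/mol too low. On the place of the saddle point along the path, the blind forecast that the transition state would be late holds: the transition state is late. For the methyl hydrogen, the blind forecast of 1.58 Å for C9-H9 at the transition state came out 0.02 Å too short, which counts as a hit. For the ring hydrogen, the forecast of 1.48 Å for C3-H3 came out 0.11 Å too short, which counts as a hit.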